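`C[C:1](F)=[C:5]=O.COC(=O)OC[CH:2]=[O:3]`

Bonds to make and bonds to reduce run between the labelled atoms C1, C2, O3 and C5 in `C[C:1](F)=[C:5]=O.COC(=O)OC[CH:2]=[O:3]>>COC(=O)OC[C@H:2]1[C@@:1](C)(F)[C:5](=O)[O:3]1`. As drawn, from left to right, this step is a [2+2] cycloaddition of a ketene with a carbonyl compound to a beta-lactone. In the ketene, C5 is the central carbon, double-bonded to C1 and to an unlabelled oxygen, and C1 carries a methyl group and a fluorine. The carbonyl compound is an aldehyde: C2 is double-bonded to O3 and carries one hydrogen and a methylene group, and that methylene is tied through an oxygen to a methyl carbonate group. The product is one molecule with a four-membered ring. That ring holds C1, C2, O3 and C5. The new bond C1-C2 joins the substituted ketene carbon to the aldehyde carbon, and the new bond C5-O3 joins the central ketene carbon to the aldehyde oxygen. C1-C5 drops to a single bond, and C2-O3 drops to a single bond. In the product C5 is the lactone carbonyl carbon and O3 is the ring oxygen. C1 and C2 are neighbours in the ring and both are stereocentres, and the drawing fixes the configuration at each. Only the level of the energy changes: the geometries are those of B3LYP-D3(BJ)/def2-SVP; each reaction energy is taken between the separate, relaxed molecules of the two sides; the comparison is of electronic energies in the gas phase. This step's reaction energy reads -45.8 kcal/mol at M06-2X/def2-TZVP and -47.4 kcal/mol at ωB97M-V/def2-TZVP; that is a shift of -1.6 kcal/mol. In this class, with 383 steps counted, the median shift is -1.7 kcal/mol and eight of ten fall between -2.2 kcal/mol and -1.2 kcal/mol; this step, one of those counted, lies inside that span. For a further step of this class, take 1.7 kcal/mol off the value at M06-2X/def2-TZVP, and the result estimates its reaction energy at ωB97M-V/def2-TZVP, give or take 0.5 kcal/mol, that span's farthest reach from its median; the margin is on the shift between the two levels alone, not on how accurate either level is. Applied to this step, the rule turns -45.8 kcal/mol into -47.5 kcal/mol (less 1.7 kcal/mol); at ωB97M-V/def2-TZVP the calculation gives -47.4 kcal/mol; 0.1 kcal/mol apart, inside the margin.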